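Three bonds have to change in `CC(C)C[C:10]1=[CH:9][CH2:1][CH:4]=[C:7](C)[CH2:5]1>>CC(C)C[c:10]1[cH:9][cH:1][cH:4][c:7](C)[cH:5]1.[H][H]`: H1-H5 has to be made, while H1-C1 and C5-H5 have to be broken. As drawn, from left to right, this step is a loss of dihydrogen from a cyclohexa-1,4-diene to an arene. The left side is one molecule, a six-membered carbon ring with two ring double bonds, a methyl group and an isobutyl group. The right side is two molecules: dihydrogen and the arene, a benzene ring bearing a methyl group and an isobutyl group with C5 between them. C1 carries H1 and one further hydrogen, and its ring neighbours are C9 and C4, each with one hydrogen. C5 carries H5 and one further hydrogen, and its ring neighbours are C7, which bears the methyl group, and C10, which bears the isobutyl group. C1 and C5 are opposite ring positions. In the diene, C10-C9 and C4-C7 are the double bonds as drawn. C1-C4, C1-C9, C7-C5 and C5-C10 are drawn single there and gain double-bond character in the arene. On the product side, C1 and C5 each hold one hydrogen, as do C9 and C4.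

A reaction energy is the difference between the separate, relaxed molecules of the two sides; the geometries come from B3LYP-D3(BJ)/def2-SVP and stay the same at both levels; the comparison is of electronic energies in the gas phase. For this step the calculation gives a reaction energy of 0.0 kcal/mol at B3LYP-D3(BJ)/def2-SVP and of 2.6 kcal/mol at ωB97M-V/def2-TZVP: a shift of +2.6 kcal/mol. Over 117 counted steps of this class, the same change of level shifts the reaction energy by +2.7 kcal/mol in the median, by +2.3 kcal/mol to +3.5 kcal/mol in eight of ten; this step is among those counted and lies inside that span. With a further step of this class in hand, the estimate of the reaction energy at ωB97M-V/def2-TZVP is the value at B3LYP-D3(BJ)/def2-SVP plus 2.7 kcal/mol, with a margin of 0.8 kcal/mol (how far that span reaches from its median); the margin is on the shift between the two levels alone, not on how accurate either level is. For this step the rule yields 0.0 kcal/mol plus 2.7 kcal/mol, that is 2.7 kcal/mol; the value computed at ωB97M-V/def2-TZVP is 2.6 kcal/mol, a gap of 0.1 kcal/mol, inside the margin.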